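Question: how does the barrier of the ring contraction `C[n:9]1[nH][cH:3][cH:8][c:2]1=[O:6]>>C[N:9]1N[CH:3]1[CH:8]=[C:2]=[O:6]` differ among the levels applied to one set of optimised structures?

Answer. The bonds come before anything else. N9-C3 forms and N9-C2 breaks. In the reactant `C[n:9]1[nH][cH:3][cH:8][c:2]1=[O:6]` the methyl-bearing nitrogen N9 is bonded to the carbonyl carbon C2 inside a five-membered ring. In the product `C[N:9]1N[CH:3]1[CH:8]=[C:2]=[O:6]` N9 is bonded to C3, and N9, C3 and the second nitrogen make up a three-membered ring. C3-C8 drops to a single bond, and C2-C8 rises to a double bond. C2 keeps its double bond to O6 as drawn, and the chain from C8 through C2 to O6 ends up outside the small ring, attached at C3. At the saddle point four of the five labelled atoms form a ring, and a bond that changes only in its computed order, C2-O6, lies outside it.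

The saddle point and the minima on both sides of it were optimised at B3LYP-D3(BJ)/def2-SVP in the gas phase; every other level is a single point on those structures. What is open can be put as questions. What does the dispersion term do to the barrier? What does each of the two levels with the other basis set do to it? How high is the barrier at each level?

A convention is needed before any energy: what follows is electronic energy at B3LYP-D3(BJ)/def2-SVP in the gas phase wherever nothing else is named, with each barrier counted from the minimum at the reactant end of the path.

The dispersion term is taken up at the start: at B3LYP-D3(BJ)/def2-SVP, in electronic energy, the D3(BJ) dispersion term moves the barrier, counted from the minimum at the reactant end of the path, by 0.2 kcal/mol, which counts as about the same.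

For the next level in the series, the calculation finds that going from B3LYP-D3(BJ)/def2-SVP to M06-2X/def2-TZVP//B3LYP-D3(BJ)/def2-SVP, in electronic energy in the gas phase, lowers the barrier, counted from the minimum at the reactant end of the path, by 2.9 kcal/mol.

For the remaining level, going from B3LYP-D3(BJ)/def2-SVP to ωB97M-V/def2-TZVP//B3LYP-D3(BJ)/def2-SVP, in electronic energy in the gas phase, lowers the barrier, counted from the minimum at the reactant end of the path, by 3.9 kcal/mol.

Now the barriers themselves, in the same order of levels. The geometry's own level yields a barrier in electronic energy above the minimum at the reactant end of the path at B3LYP-D3(BJ)/def2-SVP in the gas phase that comes to 94.5 kcal/mol. Leaving the dispersion term out gives a barrier in electronic energy above the minimum at the reactant end of the path at B3LYP/def2-SVP//B3LYP-D3(BJ)/def2-SVP in the gas phase that comes to 94.2 kcal/mol. The single point that comes next has a barrier in electronic energy above the minimum at the reactant end of the path at M06-2X/def2-TZVP//B3LYP-D3(BJ)/def2-SVP in the gas phase that comes to 91.5 kcal/mol. The series of barriers closes with a barrier in electronic energy above the minimum at the reactant end of the path at ωB97M-V/def2-TZVP//B3LYP-D3(BJ)/def2-SVP in the gas phase that comes to 90.6 kcal/mol.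

The reaction energies form a separate series in that order. Between the two minima the computed result is a 57.6 kcal/mol reaction energy in electronic energy between the minima at the two ends of the path at B3LYP-D3(BJ)/def2-SVP in the gas phase. Next stands a 56.6 kcal/mol reaction energy in electronic energy between the minima at the two ends of the path at B3LYP/def2-SVP//B3LYP-D3(BJ)/def2-SVP in the gas phase. Then comes a 49.7 kcal/mol reaction energy in electronic energy between the minima at the two ends of the path at M06-2X/def2-TZVP//B3LYP-D3(BJ)/def2-SVP in the gas phase. The final entry is a 51.0 kcal/mol reaction energy in electronic energy between the minima at the two ends of the path at ωB97M-V/def2-TZVP//B3LYP-D3(BJ)/def2-SVP in the gas phase.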